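Let us start with what the drawing of `O[C@H:8]1COC=[N:2][CH2:7]1` tells us. It is a six-membered ring. C8 carries the hydroxyl group and sits between two methylene carbons; one of these leads on to the ring oxygen, the other is C7. C7 is bonded to N2, and H7 is one of the hydrogens on C7. N2 in turn is doubly bonded to the carbon that also holds the ring oxygen.

Now the product, `O[CH2:8]COC=[N+:2]=[CH-:7]`. The ring is open. C8-C7 breaks, C7-H7 breaks, and C8-H7 forms, so H7 passes from C7 to its neighbour C8 while these two carbons part. C8 ends as a plain methylene next to the hydroxyl group. C7 keeps one hydrogen and a formal negative charge, N2 takes a formal positive charge, and N2-C7 rises to a double bond. At the saddle point C7, C8 and H7 make up a three-membered ring of reacting atoms, and N2-C7 lies outside it.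

The saddle point and the minima on both sides of it were optimised at B3LYP-D3(BJ)/def2-SVP; every other level is a single point on those structures. Three questions go on the board. How high is the barrier for this step? What does each of the other levels give for it? And how far is the product end from the reactant end?

Before any energy, our convention: what follows is electronic energy at B3LYP-D3(BJ)/def2-SVP in the gas phase wherever nothing else is named, with each barrier counted from the minimum at the reactant end of the path.

For the climb to the saddle point, the barrier in electronic energy above the minimum at the reactant end of the path in the gas phase, always with the saddle point and the minima on both sides as optimised at B3LYP-D3(BJ)/def2-SVP, comes to 81.8 kcal/mol at B3LYP-D3(BJ)/def2-SVP, 82.0 kcal/mol at B3LYP/def2-SVP and 92.0 kcal/mol at ωB97M-V/def2-TZVP.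

Next the two ends of the path. The geometry's own level yields a 55.9 kcal/mol reaction energy in electronic energy between the minima at the two ends of the path at B3LYP-D3(BJ)/def2-SVP in the gas phase. Leaving the dispersion term aside, we have a 54.4 kcal/mol reaction energy in electronic energy between the minima at the two ends of the path at B3LYP/def2-SVP//B3LYP-D3(BJ)/def2-SVP in the gas phase. The third level returns a 61.4 kcal/mol reaction energy in electronic energy between the minima at the two ends of the path at ωB97M-V/def2-TZVP//B3LYP-D3(BJ)/def2-SVP in the gas phase.

Now the shifts in the barrier, in the same order of levels. As for the dispersion term, at B3LYP-D3(BJ)/def2-SVP, in electronic energy, the D3(BJ) dispersion term moves the barrier, counted from the minimum at the reactant end of the path, by 0.2 kcal/mol, which counts as about the same. And for the third level, set against B3LYP-D3(BJ)/def2-SVP, ωB97M-V/def2-TZVP//B3LYP-D3(BJ)/def2-SVP raises the barrier, counted from the minimum at the reactant end of the path, by 10.3 kcal/mol, both in electronic energy in the gas phase.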